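`C/[N+:9]([CH2-:6])=[CH:1]/[C:5](C)=[O:2].c1cc([C:3]#[CH:8])ccn1>>C[N:9]1[CH2:6][C:3](c2ccncc2)=[CH:8][C@H:1]1[C:5](C)=[O:2]`

`C/[N+:9]([CH2-:6])=[CH:1]/[C:5](C)=O.N#CC[C:3]#[CH:8]>>C[N:9]1[CH2:6][C:3](CC#N)=[CH:8][C@H:1]1[C:5](C)=O`

As drawn, from left to right, either reaction is a 1,3-dipolar cycloaddition of an azomethine ylide to an alkyne.

One group separates the two reactions: the substituent on C3 of the alkyne is a 4-pyridyl ring in the 4-pyridyl member and a cyanomethyl group in the cyanomethyl member. The ring is bound to C3 through its carbon opposite the ring nitrogen; the cyanomethyl group is a methylene unit bearing a cyano group. C3 is itself a reacting atom, so the varied group stands directly on an atom that acquires a new bond. The ylide is the same molecule in each member: N9 carries a methyl group and the formal positive charge, C6 is a methylene end with the formal negative charge, and C1 is a methine carbon double-bonded to N9 and bearing an acetyl group through C5. The alkyne is terminal, with a hydrogen on C8. In each member two bonds form, C1-C8 and C6-C3, and none breaks. The triple bond C8-C3 becomes a double bond, and the double bond between N9 and C1 becomes a single bond. Each product is a five-membered ring of N9, C6, C3, C8 and C1, with no formal charge, a methyl group on N9, the acetyl group on the stereocentre C1 and the varied group on C3.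

The energies at both levels rest on the geometries optimised at B3LYP-D3(BJ)/def2-SVP; two barriers that lie 1.0 kcal/mol or less apart count as too close to call; the barriers are given in electronic energy, in the gas phase; either member's barrier starts from the separated molecules. The 4-pyridyl member's barrier stands at 5.2 kcal/mol and the cyanomethyl member's at 3.9 kcal/mol at M06-2X/def2-TZVP: the cyanomethyl member has the lower barrier, by 1.3 kcal/mol. The barriers at ωB97M-V/def2-TZVP are 4.6 kcal/mol for the 4-pyridyl member and 3.5 kcal/mol for the cyanomethyl member, a gap of 1.1 kcal/mol with the cyanomethyl member as the lower. Going from M06-2X/def2-TZVP to ωB97M-V/def2-TZVP, the barrier of the 4-pyridyl member moves by -0.6 kcal/mol, that of the cyanomethyl member by -0.4 kcal/mol: the gap (the cyanomethyl member's barrier less the 4-pyridyl member's) goes from -1.3 kcal/mol to -1.1 kcal/mol and so moves by 0.2 kcal/mol. Over 77 counted pairs, made of 77 reactions of this class, the same change of level moves a barrier by 0.6 kcal/mol in the median and a pair's gap by 0.2 kcal/mol, sizes without sign; eight of ten gaps move by 0.3 kcal/mol or less; counted over the 51 pairs whose gap is called at M06-2X/def2-TZVP: the same order at ωB97M-V/def2-TZVP in 45, the other order in none, too close to call in 6; the count takes in this pair too. If a further pair of this class is in question, the gap at ωB97M-V/def2-TZVP is estimated as the gap at M06-2X/def2-TZVP, plus or minus 0.3 kcal/mol in eight cases of ten; the barriers themselves move at least twice as far: 0.6 kcal/mol in the median against 0.2 kcal/mol; what is counted is what the change of level does to a pair's gap, not the error of either level. With 0.2 kcal/mol, the move of this pair's gap lies within the allowance of 0.3 kcal/mol; the pair's order holds: the cyanomethyl member has the lower barrier at M06-2X/def2-TZVP and at ωB97M-V/def2-TZVP.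

How often such an estimate holds was counted on some computed cases of the class; for further cases it may hold less often.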